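Looking at the starting bicycle, `CO[C:4]1=[C:6](C)[C@H:10]2[C:1](C(F)(F)F)=[CH:2][C@@H:7]1[C:8](=O)[O:5]2`, I begin with what hangs on the carbons at the bridge ends and next to them. C7 and C10 are the two bridgeheads, each with one hydrogen. C7 is bonded to the carbonyl carbon C8, and C10 to the ring oxygen O5. Next to C10 stand C6, which carries a methyl group, and C1, which carries the trifluoromethyl group. Next to C7 stand C4, which carries the methoxy group, and C2, which carries a hydrogen. On the other side of the arrow are two molecules: carbon dioxide, `O=[C:8]=[O:5]`, and a substituted benzene, `CO[c:4]1[cH:7][cH:2][c:1](C(F)(F)F)[cH:10][c:6]1C`. As drawn, from left to right, this step is a retro-Diels-Alder loss of carbon dioxide from the bicyclic adduct of a 2-pyrone and an alkyne. Two bonds break: C7-C8 and C10-O5. These two bonds hold the bridge of C8 and O5 to the rest of the bicycle, and that bridge leaves as carbon dioxide. The drawing shows no new bond between atoms that were apart: each bond on the product side joins a pair already bonded in the bicycle. O5-C8, a single bond in the bicycle, rises to a double bond in carbon dioxide, beside the carbonyl group that C8 already carries. The six carbons C4, C7, C2, C1, C10 and C6 make up the benzene ring of the product. C7-C2, C7-C4, C1-C10 and C10-C6, drawn single in the bicycle, gain double-bond character in that ring. C2-C1 and C4-C6, the two carbon-carbon double bonds of the bicycle, become bonds of the same ring. On that ring the methoxy group on C4 and the methyl group on C6 are neighbours, and the trifluoromethyl group on C1 stands opposite the methoxy group. Reaction energies are differences between the separate, relaxed molecules of the two sides; one set of geometries, optimised at B3LYP-D3(BJ)/def2-SVP, serves both levels; the energies are electronic, in the gas phase. For this step the calculation gives a reaction energy of -50.0 kcal/mol at B3LYP-D3(BJ)/def2-SVP and of -47.0 kcal/mol at ωB97M-V/def2-TZVP; the shift is +3.0 kcal/mol. For this class (367 counted steps), the median shift is +3.6 kcal/mol and eight of ten fall between +3.0 kcal/mol and +4.4 kcal/mol; this step, one of those counted, lies at the lower end of that span. As to a further step of the class, add 3.6 kcal/mol to the value at B3LYP-D3(BJ)/def2-SVP, and the result estimates its reaction energy at ωB97M-V/def2-TZVP, allowing 0.8 kcal/mol, that span's farthest reach from its median; the margin is on the shift between the two levels alone, not on how accurate either level is. For this step the rule yields -50.0 kcal/mol plus 3.6 kcal/mol, that is -46.4 kcal/mol, where ωB97M-V/def2-TZVP gives -47.0 kcal/mol, a gap of 0.6 kcal/mol, inside the margin.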